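At the reactant end of the path there are two partners, still separate molecules as drawn: `COCc1cccc(C#[N+][S-])c1` and `C#CBr`. The reaction as drawn is `COCc1cccc([C:5]#[N+:1][S-:8])c1.Br[C:3]#[CH:4]>>COCc1cccc(-[c:5]2[n:1][s:8][c:3](Br)[cH:4]2)c1`. As drawn, from left to right, this step is a 1,3-dipolar cycloaddition of a nitrile sulfide to an alkyne.

The nitrile sulfide carries a benzene ring with two substituents in a meta relation, a methoxymethyl group and the chain of three atoms that reacts. In that chain, C5 is bonded to the ring and joined by a triple bond to N1. N1 bears the formal positive charge and is bonded to S8, which bears the formal negative charge. The other partner is a small alkyne: C3 bears the bromine, C4 bears the hydrogen, and a triple bond joins the two carbons.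

Now the drawn product. Its new ring has five atoms, with nitrogen and sulfur next to each other. Around that ring the atoms run C5, N1, S8, C3, C4. Two bonds form, C5-C4 and S8-C3, and none is drawn as breaking. C3 keeps its bromine, C4 keeps its hydrogen, and C5 keeps the benzene ring.

The path can now be followed by energy and by bond order. What follows is electronic energy at B3LYP-D3(BJ)/def2-SVP in the gas phase wherever nothing else is named, with each barrier counted from the complex of the two partners. By bond order is meant the Wiberg bond order in the IAO basis. The atoms to look at are C5 and C4 on one side of the ring that is forming, and S8 and C3 on the other. At 2% of the stretch of the path in which the bonds change the electronic energy at B3LYP-D3(BJ)/def2-SVP in the gas phase is 13.2 kcal/mol above the complex of the two partners, with C5-C4 at 2.57 Å (bond order 0.07), S8-C3 at 2.95 Å (0.08).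

Where does the transition state lie? The transition state lies at 21% of the stretch of the path in which the bonds change.

How high is the barrier at that point? The calculation gives a barrier of 16.3 kcal/mol in electronic energy above the complex of the two partners at B3LYP-D3(BJ)/def2-SVP in the gas phase. Beside it stands a barrier of 17.8 kcal/mol in electronic energy above the complex of the two partners at ωB97M-V/def2-TZVP//B3LYP-D3(BJ)/def2-SVP in the gas phase.

How far have the two forming bonds come at the transition state? The two forming bonds have made 17% of their change in bond order at the transition state, on average: by that measure (under 40% early, over 60% late) it is early; where it lies on the way, in per cent of the stretch, is another measure. The path has a single stage.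

What are the lengths and bond orders of C5-C4 and S8-C3 at the close of the stretch in which they change? At 100% of the stretch of the path in which the bonds change the electronic energy at B3LYP-D3(BJ)/def2-SVP in the gas phase is 63.7 kcal/mol below the complex of the two partners, with C5-C4 at 1.49 Å (bond order 1.18), S8-C3 at 1.87 Å (1.08). The point at 100% of that stretch is not the path's end: its energy stands 12.2 kcal/mol above the minimum at the product end of the path. The step carries a reaction energy of -75.9 kcal/mol in electronic energy between the minima at the two ends of the path at B3LYP-D3(BJ)/def2-SVP in the gas phase. On the same geometries the more reliable ωB97M-V/def2-TZVP gives this step a reaction energy of -84.7 kcal/mol.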